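Student: How close can one get to the barrier and the transition-state geometry of this double hydrogen shift from the drawn structures alone?

Let us begin with what the forecaster could see, and what not. It had the reactant `[H]/[N:5]=[CH:8]/CC(C)[CH2:9][NH2:7]` and the product `[H]/[N:7]=[CH:9]/C(C)C[CH2:8][NH2:5]`, the list of bonds that change, and the method to be used. It had no number from the calculation. From the drawing anyone can read the following. N5 is doubly bonded to C8 at the imine end of the chain, and C9 carries the amino nitrogen N7 at the other end. C9-H9 breaks and C8-H9 forms. N7-H7 breaks and N5-H7 forms. In the product the imine sits at C9 and N7, and the amine at C8 and N5.

The forecaster reasoned that both sides of the equation carry the same pair of functional groups, an imine and a primary amine, and that they differ only in the position of the methyl branch. It reasoned that the step should therefore be close to thermoneutral. From that the forecaster concluded that the transition state should lie midway along the path, and that H9 should be about equally distant from C9 and C8. On the barrier, the forecaster argued that moving a hydrogen from a saturated carbon to another carbon would be costly in itself. It thought that the nitrogen-to-nitrogen transfer would be the easier part and would compensate in part. It expected a barrier of the kind that goes with thermal hydrogen shifts between carbons.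

Now to the optimised saddle point, where the reacting atoms form a ring of six atoms and the vibrational analysis has a single imaginary frequency of 1483i cm-1. The hydrogen on its way to the imine carbon comes with C8-H9 measuring 1.49 Å at the transition state. On this length, the forecast of 1.38 Å for C8-H9 was 0.11 Å too short, which counts as a hit. The bond that H9 is leaving appears as C9-H9 measuring 1.34 Å. The forecast of 1.38 Å for C9-H9 was 0.04 Å too long, which counts as a hit.

How far along the path does this geometry lie? A convention is needed here: by bond order is meant the Wiberg bond order in the IAO basis, by charge the IAO charge, at B3LYP-D3(BJ)/def2-SVP. Counted in this way, the four forming and breaking bonds have made 52% of their change in bond order on average at the transition state, and the structure has a synchronicity of 0.88 at the transition state. As for the placement, the blind forecast that the transition state would be central holds: this is a central transition state.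

What remains is the height of the climb. A word on conventions: energies are given in electronic energy at ωB97M-V/def2-TZVP//B3LYP-D3(BJ)/def2-SVP in the gas phase, unless something else is named, and a barrier is counted from the minimum at the reactant end of the path. The calculation finds a 51.1 kcal/mol barrier in electronic energy above the minimum at the reactant end of the path at ωB97M-V/def2-TZVP//B3LYP-D3(BJ)/def2-SVP in the gas phase. Set against this number, the blind forecast of 42.0 kcal/mol for the barrier in electronic energy above the minimum at the reactant end of the path at ωB97M-V/def2-TZVP//B3LYP-D3(BJ)/def2-SVP in the gas phase was 9.1 kcal/mol too low.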